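Question: for the fragmentation of `[H]/N=C(\N)C(=C)C(=C)C` into `C=C(C)N` and `C=C=C=N`, what do the drawn structures lead a forecaster to say about the barrier and the transition state, and what does the calculation find?

The forecaster could see the structures, the list of changing bonds, the method and the medium. It could see no energy, no length and no bond order. The labelled reaction is `[H]/N=[C:7](/[C:3](=C)[C:2](=C)C)[NH2:9]>>C=[C:2](C)[NH2:9].C=[C:3]=[C:7]=N`. In the reactant the amino nitrogen N9 sits on C7, which also carries the imine nitrogen. C7 is joined to C3, and C3 is joined to C2, the carbon that bears the methyl group. In the products N9 stands on C2, and C3 and C7 belong to the other fragment. Three bonds are therefore involved as drawn: C2-N9 forms, C3-C2 breaks and C7-N9 breaks. The atoms C7, N9, C2 and C3 make up the four-membered ring of reacting atoms.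

The forecaster reasoned that a group transfer through four centres would pass through a poorly overlapping array and should carry a heavy penalty of its own. It reasoned further that giving up the delocalised unit around C7 for a chain of adjacent double bonds should cost a great deal of energy. The forecaster concluded that the two costs would combine in the barrier. From the same energy cost, the forecaster inferred that the transition state would look like the products, with both breaking bonds expected to be well stretched.

Now the calculation, beginning with geometry. Where the path starts, the optimised structure has C3-C2 measuring 1.49 Å at the reactant end of the path and C7-N9 measuring 1.38 Å. At the saddle point the carbon-carbon bond of the ring appears as C3-C2 measuring 1.98 Å at the transition state. On that distance, the forecast of 2.20 Å for C3-C2 came out 0.22 Å too long. The bond from the amino nitrogen to its old carbon comes next, with C7-N9 measuring 1.55 Å. The forecast of 1.98 Å for C7-N9 came out 0.43 Å too long. The new bond is found as C2-N9 measuring 1.53 Å, to be set beside C2-N9 measuring 1.38 Å at the product end of the path.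

The motion across the saddle point is described by a single imaginary frequency of 391i cm-1. Within that mode, C3-C2 makes up 95% of the stretching of the three forming and breaking bonds in the imaginary mode.

How far has each bond come? A word on definitions is needed here: charges are IAO charges and bond orders are Wiberg bond orders in the IAO basis, at B3LYP-D3(BJ)/def2-SVP. For the new bond, C2-N9 has made 72% of its change in bond order at the transition state. For the carbon-carbon bond, C3-C2 has made 54% of its change in bond order, and for the bond from C7 to the amino nitrogen, C7-N9 has made 31% of its change in bond order. In bond orders, the bond order of C7-N9 at the transition state, 0.80, is larger than that of C3-C2, 0.47. The bond between C7 and C3, which stays in the second fragment, shows a C7-C3 bond order of 1.20 at the transition state. Over the whole ring, the three forming and breaking bonds have made 53% of their change in bond order on average. As to where the saddle point lies along the path, the blind forecast that the transition state would be late does not hold: the transition state is central.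

The amino nitrogen also changes in charge: the analysis assigns N9 with a charge of -0.50 e at the reactant end of the path and N9 with a charge of -0.25 e at the transition state.

The energies remain, and their convention is this: unless something else is named, an energy here is an electronic energy at ωB97M-V/def2-TZVP on geometries from B3LYP-D3(BJ)/def2-SVP in the gas phase, and a barrier is counted from the minimum at the reactant end of the path. Between the two ends the computed profile has a reaction energy in electronic energy between the minima at the two ends of the path at ωB97M-V/def2-TZVP//B3LYP-D3(BJ)/def2-SVP in the gas phase that comes to 51.2 kcal/mol. The climb to the saddle point amounts to a 97.8 kcal/mol barrier in electronic energy above the minimum at the reactant end of the path at ωB97M-V/def2-TZVP//B3LYP-D3(BJ)/def2-SVP in the gas phase. Against this value, the blind forecast of 68.0 kcal/mol for the barrier in electronic energy above the minimum at the reactant end of the path at ωB97M-V/def2-TZVP//B3LYP-D3(BJ)/def2-SVP in the gas phase came out 29.8 kcal/mol too low.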